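Across this step every atom keeps its bonded partners, and the start and the end are drawn alike. I have two amides on my desk for you: `[c:6]1([C:5](=[O:4])[NH:3][c:1]2cn(nc2-c2ncccc2)C)ccccc1`, compound P, and `c1ccc2c([C@H:7](OCC)[C:10](=[O:13])[NH:11][c:12]3c(ccc(Cl)[cH:9]3)Cl)ccnc2c1`, compound Q. In each the step is a rotation around the carbon-nitrogen bond in an N-aryl amide. All the figures in this note have a single origin. OrbMol v2 (a neural network potential) supplied both geometries and energies.

Begin with the drawings. In both, a carbonyl carbon is bonded to a nitrogen that bears a hydrogen and an aromatic ring. I read each amide in halves, the carbonyl half and the nitrogen half. In compound P, C5 carries a benzene ring through C6, and N3 sits on C1 of a pyrazole ring. The carbon beside C1 bears a pyridine ring, and a ring nitrogen of the pyrazole bears a methyl group. In compound Q, C10 carries C7, a saturated carbon with an ethoxy group and a quinoline ring. N11 sits on C12 of a benzene ring with two chlorines, one of them on a carbon beside C12, while C9, the other carbon beside C12, carries a hydrogen. The carbonyl half thus ends in an aromatic ring in the first drawing and in a saturated carbon in the second, and the nitrogen half is aromatic in both. The molecules differ in more than the groups next to the axis.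

Start with the first drawing. The side of O4 of compound P is held by C1 in the starting form and by H3 in the final form. In the starting form C5-N3 of compound P is 1.36 Å, at the top of the barrier 1.44 Å, in the final form 1.37 Å. A turn about C1-N3 of compound P comes with the motion, and C5-C6 of compound P turns as well on the way. Next come the energies, on this footing. Values are gas-phase electronic energy, counted from the starting form. The path demands a climb of 19.1 kcal/mol to the saddle point for compound P. One starting conformer of each molecule was followed. The step of compound P ends 7.2 kcal/mol above its start.

Turn now to the second drawing. C12 and H11 of compound Q trade places: C12 is on the side of O13 in the starting form, H11 in the final form. At the top of the barrier C12 and H11 of compound Q straddle the carbonyl plane and lean away from O13. At the top of the barrier the dihedral angle O13-C10-N11-H11 of compound Q comes to 98°; it is about 180° in the starting form and about -5° in the final form. The dihedral angle O13-C10-N11-C12 of compound Q is about 0° in the starting form, -120° at the top of the barrier and about 180° in the final form. C10-N11 of compound Q is 1.37 Å in the starting form, 1.44 Å at the top of the barrier and 1.37 Å in the final form. The total of the bond angles around N11 of compound Q reads about 350° at the top of the barrier, against 360° in the starting form and 360° in the final form. C10-O13 of compound Q is 1.21 Å in the starting form, 1.19 Å at the top of the barrier and 1.21 Å in the final form. C10-C7 of compound Q is 1.55 Å in the starting form, 1.54 Å at the top of the barrier and 1.55 Å in the final form. The group joined through N11-C12 of compound Q turns as well, and the departure from flat about N11-C12 of compound Q is about 15° in the starting form, about 45° at the top of the barrier and about 80° in the final form. Its energy profile gives a barrier of 13.6 kcal/mol for compound Q, paired with 11.6 kcal/mol for the reverse step of compound Q. The second minimum of compound Q sits 2.0 kcal/mol above the first.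

Here is the extent of the search. Each molecule has one computed transition state here, and others may exist. A word on the pedigree of the numbers. OrbMol v2 was built to copy ωB97M-V/def2-TZVPD. Now set the two drawings side by side. Compound Q passes over a barrier 5.5 kcal/mol lower than that of compound P.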